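On seeing `C=[C:3]([O:2]C)/[C:4](N)=[CH:6]/N` and `C=[C:3]=[C:4](N)[CH:6](N)[O:2]C`, the forecaster thought of a shift of the methoxy group along a chain of three carbon atoms. As drawn, O2 is bonded to C3 in the reactant and to C6 in the product. C3-O2 breaks and C6-O2 forms. C4-C6 drops to a single bond, and C3-C4 rises to a double bond. The product therefore carries two cumulated double bonds at C3, while C6 bears an amino group, the methoxy group and one hydrogen atom. The reacting atoms O2, C3, C4 and C6 form a ring of four atoms at the transition state.

The forecaster reasoned that a migration of this kind would have no clean pericyclic route open to it. It pictured a tight, polarised arrangement of four centres, in which the oxygen would carry negative charge and the three carbon atoms would share a positive one. The forecaster argued that the amino groups on C4 and C6 should feed electron density into the carbon fragment, so that this positive charge would be stabilised, but was probably mistaken about the group on C4, which sits on the middle carbon of the allyl unit and cannot take up the charge by resonance. The forecaster judged that separating charge without a surrounding medium would still be costly, and that the oxygen would have to stretch away from one terminus to bind at the other. The barrier was therefore expected to be high, though on the forecaster's premise it should be eased by the two amino groups.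

For the geometry, the forecaster expected the oxygen to lie roughly midway between the two termini. It reasoned that the oxygen should stay somewhat closer to C3, because the bond to be broken would start short and the bond to be made would end longer. The forecaster assumed that the two sides would be roughly equal in energy, so the transition state should sit in the middle of the path.

The geometry comes first. In the optimised structures the migrating oxygen starts with C3-O2 at 1.36 Å at the reactant end of the path, and the saddle point has C3-O2 at 1.92 Å at the transition state. For this breaking bond, the forecast of 2.05 Å for C3-O2 was 0.13 Å too long, which counts as a hit. The other contact of the oxygen in the four-membered ring is C6-O2 at 1.97 Å, and the path ends with C6-O2 at 1.41 Å at the product end of the path. The blind forecast of 2.15 Å for C6-O2 at the transition state was 0.18 Å too long.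

The question of how far the bonds have come needs a definition: by bond order is meant the Wiberg bond order in the IAO basis, by charge the IAO charge, at B3LYP-D3(BJ)/def2-SVP. On that scale C3-O2 has made 62% of its change in bond order at the transition state, and C6-O2 has made 40% of its change in bond order. The carbon chain shows a C4-C6 bond order of 1.11 and a C3-C4 bond order of 1.59. The calculation also finds that the two forming and breaking bonds have made 51% of their change in bond order on average. As to where the saddle point lies, the blind forecast that the transition state would be central holds: the saddle point is central.

The oxygen carries a charge of -0.33 e on O2 at the reactant end of the path and a charge of -0.48 e on O2 at the transition state. The carbon atom that receives it has a charge of -0.01 e on C6 at the reactant end of the path and a charge of 0.15 e on C6 at the transition state.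

What remains is the energy, and its convention is stated once: what follows is electronic energy at M06-2X/def2-TZVP on geometries from B3LYP-D3(BJ)/def2-SVP in the gas phase wherever nothing else is named, with each barrier counted from the minimum at the reactant end of the path. The two ends of the path are separated by a 22.4 kcal/mol reaction energy in electronic energy between the minima at the two ends of the path at M06-2X/def2-TZVP//B3LYP-D3(BJ)/def2-SVP in the gas phase. At this level the two sides lie further apart in energy than the forecaster assumed, with the product the higher. The passage through the ring of four atoms has a barrier in electronic energy above the minimum at the reactant end of the path at M06-2X/def2-TZVP//B3LYP-D3(BJ)/def2-SVP in the gas phase that comes to 75.5 kcal/mol. Regarding this height, the blind forecast of 37.0 kcal/mol for the barrier in electronic energy above the minimum at the reactant end of the path at M06-2X/def2-TZVP//B3LYP-D3(BJ)/def2-SVP in the gas phase was 38.5 kcal/mol too low.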